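Which groups stand next to the reacting ring carbons in `COC(=O)[C:1]1=[CH:6][CH:8]=[C:4](C)[CH2:13][CH2:3]1.[CH2:9]=[CH2:10]>>COC(=O)[c:1]1[cH:6][cH:8][c:4](C)[cH:13][cH:3]1.[CH3:9][CH3:10]`? C13 is joined to C4, which carries a methyl group, and C3 is joined to C1, which carries the methyl ester group. C13 and C3 are joined to each other.

As drawn, from left to right, this step is a transfer of two hydrogens from a dihydroarene to an alkene, drawn as one step.

What are the molecules on each side? On the left stand the dihydroarene `COC(=O)[C:1]1=[CH:6][CH:8]=[C:4](C)[CH2:13][CH2:3]1`, a ring of six carbons with double bonds between C1 and C6 and between C8 and C4, and ethene `C=C`. On the right stand `COC(=O)c1ccc(C)cc1`, a benzene ring bearing the ester group and the methyl group, and ethane `CC`.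

Which bonds are new, and which are gone? H13 passes from C13 to C9: H13-C13 breaks and H13-C9 forms. H3 passes from C3 to C10: C3-H3 breaks and H3-C10 forms.

What do the carbon skeletons show on the product side? C13 and C3 each carry two hydrogens on the left and one on the right. The ring bonds C13-C3, C13-C4, C3-C1 and C6-C8, drawn single on the left, gain double-bond character in the benzene ring. C9-C10, double in ethene, drops to a single bond in ethane.

All energies are electronic energies in the gas phase; each reaction energy is taken between the separate, relaxed molecules of the two sides; both levels are run on one set of geometries, from B3LYP-D3(BJ)/def2-SVP.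

For this step the calculation gives a reaction energy of -37.9 kcal/mol at M06-2X/def2-TZVP and of -37.3 kcal/mol at ωB97M-V/def2-TZVP: the reaction energy shifts by +0.6 kcal/mol.

Among the 50 steps counted for this class, the shift has its median at +0.6 kcal/mol; +0.4 kcal/mol to +0.9 kcal/mol holds eight of ten; among those counted, this step lies inside that span.

As to a further step of the class, add 0.6 kcal/mol to the value at M06-2X/def2-TZVP, and the result estimates that step's reaction energy at ωB97M-V/def2-TZVP, allowing 0.3 kcal/mol (how far that span reaches from its median); what the margin covers is the shift's spread among the counted steps, not the error of either level.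

Worked on this step, -37.9 kcal/mol plus 0.6 kcal/mol makes -37.3 kcal/mol: the value at ωB97M-V/def2-TZVP, to the tenth; the rule aside, 0.6 kcal/mol separates the value at M06-2X/def2-TZVP from the value at ωB97M-V/def2-TZVP.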